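`C=CC[N+:6](=[CH2:7])[O-:2].CCOC(=O)[C:8]#[CH:1]`

Let us start, as always, with the bonds. C7-C8 forms and O2-C1 forms; these are the two new bonds of the step. You can read the rest off the drawing: C7-N6 drops to a single bond, and C8-C1, a triple bond in the alkyne, drops to a double bond.

Who brings which atom? One molecule, `C=CC[N+:6](=[CH2:7])[O-:2]`, carries O2, N6 and C7 in a row: an oxygen with a formal negative charge, a nitrogen with a formal positive charge that also bears the allyl group, and a methylene end. The other molecule, `CCOC(=O)[C:8]#[CH:1]`, brings C8 and C1. C8 bears the ethyl ester group, and C1 bears a hydrogen. Note which end meets which: the methylene carbon C7 is joined to the ester-bearing C8, and O2 is joined to C1. The result is `C=CC[N:6]1[CH2:7][C:8](C(=O)OCC)=[CH:1][O:2]1`, and in it the formal charges of the starting molecule are gone.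

What does the saddle point look like? Its reacting atoms form a ring of five atoms: O2, N6, C7, C8 and C1. The saddle point and the minima on both sides of it were optimised at B3LYP-D3(BJ)/def2-SVP in the gas phase; every other level named below is a single point on those geometries.

Now you can ask the questions that a drawing leaves open. How high is the barrier of this step? How much energy is set free? And how does each answer depend on the level that you pick?

We need a convention here: energies are given in electronic energy at B3LYP-D3(BJ)/def2-SVP in the gas phase, unless something else is named, and a barrier is counted from the separated molecules. For the geometry's own level the calculation finds a 1.5 kcal/mol barrier in electronic energy above the separated molecules at B3LYP-D3(BJ)/def2-SVP in the gas phase. Beside it stands a reaction energy in electronic energy between the separate, relaxed molecules of the two sides at B3LYP-D3(BJ)/def2-SVP in the gas phase that comes to -60.9 kcal/mol.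

Keep the same method and take another basis set of like kind. What comes out? You obtain a 0.4 kcal/mol barrier in electronic energy above the separated molecules at B3LYP-D3(BJ)/6-31G(d)//B3LYP-D3(BJ)/def2-SVP in the gas phase. As for the shift, in electronic energy in the gas phase, the change from B3LYP-D3(BJ)/def2-SVP to B3LYP-D3(BJ)/6-31G(d)//B3LYP-D3(BJ)/def2-SVP lowers the barrier, counted from the separated molecules, by 1.1 kcal/mol. This single point also yields a reaction energy in electronic energy between the separate, relaxed molecules of the two sides at B3LYP-D3(BJ)/6-31G(d)//B3LYP-D3(BJ)/def2-SVP in the gas phase that comes to -62.9 kcal/mol.

Next in line is the triple-zeta basis set. Here the step has a 6.1 kcal/mol barrier in electronic energy above the separated molecules at B3LYP-D3(BJ)/def2-TZVP//B3LYP-D3(BJ)/def2-SVP in the gas phase. Against the geometry's own level, in electronic energy in the gas phase, the change from B3LYP-D3(BJ)/def2-SVP to B3LYP-D3(BJ)/def2-TZVP//B3LYP-D3(BJ)/def2-SVP raises the barrier, counted from the separated molecules, by 4.6 kcal/mol. With it goes a reaction energy in electronic energy between the separate, relaxed molecules of the two sides at B3LYP-D3(BJ)/def2-TZVP//B3LYP-D3(BJ)/def2-SVP in the gas phase that comes to -53.0 kcal/mol.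

One level remains, with the same triple-zeta basis set and another method. The computed result is an 8.2 kcal/mol barrier in electronic energy above the separated molecules at ωB97X-D/def2-TZVP//B3LYP-D3(BJ)/def2-SVP in the gas phase. The product side gives a reaction energy in electronic energy between the separate, relaxed molecules of the two sides at ωB97X-D/def2-TZVP//B3LYP-D3(BJ)/def2-SVP in the gas phase that comes to -58.3 kcal/mol. And the shift? In electronic energy in the gas phase, the change from B3LYP-D3(BJ)/def2-SVP to ωB97X-D/def2-TZVP//B3LYP-D3(BJ)/def2-SVP raises the barrier, counted from the separated molecules, by 6.7 kcal/mol.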